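Which bonds have to be made and broken in `CC(C)O[CH2:5][CH2:9][O:3][CH:4]=[O:6]>>CC(C)O[CH:5]=[CH2:9].[O:3]=[CH:4][OH:6]`? As drawn, from left to right, this step is an ester pyrolysis (syn elimination of an acid from a carboxylic or carbonic ester). You have one bond to make, H5-O6, and two to break, H5-C5 and C9-O3.

Now, what are you looking at on the left? The reactant, `CC(C)O[CH2:5][CH2:9][O:3][CH:4]=[O:6]`, is a formate ester. Its formyl carbon, C4, bears one hydrogen, the carbonyl oxygen O6 and the ester oxygen O3. From O3 a chain of two carbons runs on, C9 and then C5. What sits on that chain? C9 is a methylene group that bears O3 and two hydrogens. C5 is a methylene group too: it bears H5, a second hydrogen and an ether oxygen, and that oxygen carries the isopropyl group. Does anything happen at the isopropyl group? No: none of its bonds changes. Neither side of the reaction has a ring as drawn.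

Which atoms take part? There are six: H5, C5, C9, O3, C4 and O6. At the saddle point these reacting atoms form a ring of six atoms.

And what comes out? Two molecules: `[CH2:9]=[CH:5]OC(C)C`, which is isopropyl vinyl ether, and `[O:3]=[CH:4][OH:6]`, which is formic acid. In the ether, C5-C9 rises to a double bond: C5 now bears the ether oxygen and one hydrogen, and C9 is a methylene end. In the acid, O3-C4 rises to a double bond, C4-O6 drops to a single bond, and O6 now bears the former H5.

The geometries come from B3LYP-D3(BJ)/def2-SVP; the barriers, electronic energies in the gas phase, count from the reactant at its lowest located minimum. The barrier of this step: 50.9 kcal/mol at B3LYP/def2-SVP; 51.0 kcal/mol at B3LYP-D3(BJ)/def2-SVP; the move, +0.1 kcal/mol. For that change the class's median is -0.2 kcal/mol over 151 steps computed alike; eight of ten lie between -1.1 kcal/mol and +0.7 kcal/mol; this step lies inside that span. Between B3LYP/def2-SVP and B3LYP-D3(BJ)/def2-SVP the class's median move is small, -0.2 kcal/mol: on a next step of this class computed alike it is the allowance that counts: 0.9 kcal/mol around the barrier at B3LYP/def2-SVP with the median added, as in eight of ten or more of these steps. This step's own sum, 50.7 kcal/mol, misses its barrier at B3LYP-D3(BJ)/def2-SVP by 0.3 kcal/mol: within the allowance; taken as it is, the barrier at B3LYP/def2-SVP misses that at B3LYP-D3(BJ)/def2-SVP by 0.1 kcal/mol; this step is itself among the 151 steps counted.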